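Isopropyl groups sit on both partners of the reaction `CC(C)/[CH:9]=[S+:2]/[O-:8].CC(C)O[CH:7]=[CH2:5]>>CC(C)O[C@H:7]1[C@@H:9](C(C)C)[S:2][O:8][CH2:5]1`: on one directly at the reacting carbon C9, on the other at the oxygen attached to the reacting carbon C7. As drawn, from left to right, this step is a 1,3-dipolar cycloaddition of a sulfine (a thiocarbonyl oxide) to an alkene.

The sulfine `CC(C)/[CH:9]=[S+:2]/[O-:8]` is a chain of three reacting atoms, C9, S2 and O8, with a formal positive charge on S2 and a formal negative charge on O8. C9 bears one hydrogen and the isopropyl group, and a double bond joins it to S2. O8 is terminal and has no other neighbour. The alkene `[CH2:5]=[CH:7]OC(C)C` is isopropyl vinyl ether. Its C7 bears one hydrogen and the isopropoxy oxygen, while C5 is a methylene end with two hydrogens.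

Two bonds form: C9-C7 joins the isopropyl-bearing carbon of the sulfine to the oxygen-bearing carbon of the alkene, and O8-C5 joins the terminal oxygen to the methylene end. C9-S2 drops to a single bond, and C7-C5 drops to a single bond. S2-O8 is drawn as a single bond on both sides of the arrow. S2 keeps the same two neighbours, C9 and O8, whereas C9, C7, O8 and C5 each gain one new neighbour.

The product `CC(C)O[C@@H:7]1[CH2:5][O:8][S:2][C@@H:9]1C(C)C` is drawn neutral and holds a new saturated ring of five atoms, in the sequence C7, C9, S2, O8, C5. Its neighbouring ring carbons C7 and C9 keep the isopropoxy and isopropyl groups respectively and are drawn with defined configuration.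

The geometries come from B3LYP-D3(BJ)/def2-SVP; the barriers, electronic energies in the gas phase, count from the separated molecules. At B3LYP/def2-SVP this step's barrier is 24.0 kcal/mol, at B3LYP-D3(BJ)/def2-SVP 13.2 kcal/mol: a move by -10.8 kcal/mol. In its class, 423 steps computed alike, the same change comes to -10.3 kcal/mol in the median and to between -12.4 kcal/mol and -8.1 kcal/mol in eight of ten: this step lies inside that span. The barrier at B3LYP/def2-SVP with the class's median added came within 2.2 kcal/mol of the barrier at B3LYP-D3(BJ)/def2-SVP in eight of ten or more of these steps: allow for as much on a next step of the class. Tried on this step: 13.7 kcal/mol expected, 13.2 kcal/mol found at B3LYP-D3(BJ)/def2-SVP: off by 0.5 kcal/mol, inside the allowance. Oxidised sulfur needs a larger basis than def2-SVP. On the same geometries the more reliable ωB97M-V/def2-TZVP gives this step a barrier of 26.4 kcal/mol.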